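`CN(C)C(=O)[C:3]1=[C:4](Cl)[CH2:2][C:9](=[O:5])[CH2:7]1`

Read as drawn, the reactant is a five-membered ring ketone. C9 carries the carbonyl oxygen O5 and stands between two methylene carbons, C2 and C7. Across the ring from C9 lies the double bond C3=C4: the dimethylamide group sits on C3, next to C7, and the chlorine atom sits on C4, next to C2. The step as drawn is `CN(C)C(=O)[C:3]1=[C:4](Cl)[CH2:2][C:9](=[O:5])[CH2:7]1>>CN(C)C(=O)[C:3]([C:4](Cl)=[CH2:2])=[CH2:7].[C-:9]#[O+:5]`.

As drawn, from left to right, this step is a cheletropic loss of carbon monoxide from a cyclic ketone to a diene.

Setting the two sides against each other, C2-C9 and C7-C9 break, and C9 leaves with O5 as carbon monoxide. C2-C4 and C3-C7 each rise to a double bond and C9-O5 rises to a triple bond, while C4-C3 drops to a single bond. All five ring atoms thus take part in the change. The bonds to the chlorine atom and to the dimethylamide group stay as drawn on both sides, and in the product these two groups stand on the inner carbons of the diene, with C2 and C7 as its methylene ends.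

The saddle point and the minima on both sides were optimised at B3LYP-D3(BJ)/def2-SVP, and each other level discussed here is a single point on those structures. Two questions are open for this one saddle point. How high is the barrier at each level? And how far does each single point stand from the level of the optimisation?

What follows is electronic energy at B3LYP-D3(BJ)/def2-SVP in the gas phase wherever nothing else is named, with each barrier counted from the reactant at its lowest located minimum. For the loss of carbon monoxide from this ketone, the calculation finds a 54.0 kcal/mol barrier in electronic energy above the reactant at its lowest located minimum at B3LYP-D3(BJ)/def2-SVP in the gas phase. A single point on the same structures yields a 54.2 kcal/mol barrier in electronic energy above the reactant at its lowest located minimum at B3LYP/6-31G(d)//B3LYP-D3(BJ)/def2-SVP in the gas phase. The remaining single point comes to a 53.4 kcal/mol barrier in electronic energy above the reactant at its lowest located minimum at M06-2X/6-311+G(d,p)//B3LYP-D3(BJ)/def2-SVP in the gas phase.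

Now the two ends of the step, with the ketone on one side and the diene and carbon monoxide on the other. Between them the calculation places a 32.4 kcal/mol reaction energy in electronic energy between the separate, relaxed molecules of the two sides at B3LYP-D3(BJ)/def2-SVP in the gas phase. The corresponding single points yield a 29.5 kcal/mol reaction energy in electronic energy between the separate, relaxed molecules of the two sides at B3LYP/6-31G(d)//B3LYP-D3(BJ)/def2-SVP in the gas phase. The last entry for these two ends is a 25.7 kcal/mol reaction energy in electronic energy between the separate, relaxed molecules of the two sides at M06-2X/6-311+G(d,p)//B3LYP-D3(BJ)/def2-SVP in the gas phase.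

That leaves the second question, taken one single point at a time. In electronic energy in the gas phase, the change from B3LYP-D3(BJ)/def2-SVP to B3LYP/6-31G(d)//B3LYP-D3(BJ)/def2-SVP moves the barrier, counted from the reactant at its lowest located minimum, by 0.3 kcal/mol, which counts as about the same. In electronic energy in the gas phase, the change from B3LYP-D3(BJ)/def2-SVP to M06-2X/6-311+G(d,p)//B3LYP-D3(BJ)/def2-SVP moves the barrier, counted from the reactant at its lowest located minimum, by 0.5 kcal/mol, which counts as about the same.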